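Notes for later, on a reaction I want to be able to run in my head. Start at the reactant end, with both molecules exactly as drawn, and write the whole thing down: `CC(=O)/[CH:3]=[N+:6](/C)[O-:8].C[C:9](CC#N)=[CH2:5]>>CC(=O)[C@H:3]1[N:6](C)[O:8][CH2:5][C@@:9]1(C)CC#N`. As drawn, from left to right, this step is a 1,3-dipolar cycloaddition of a nitrone to an alkene.

Read the left side atom by atom. In `CC(=O)/[CH:3]=[N+:6](/C)[O-:8]` the carbon C3 carries a hydrogen and an acetyl group and is double-bonded to N6. N6 carries a methyl group and the oxygen O8, with a formal plus charge on N6 and a formal minus charge on O8. In `C[C:9](CC#N)=[CH2:5]` the carbon C9 carries a methyl group and a cyanomethyl group and is double-bonded to the methylene end C5.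

Now the right side. In `CC(=O)[C@H:3]1[N:6](C)[O:8][CH2:5][C@@:9]1(C)CC#N` the ring runs C3, N6, O8, C5, C9 and back to C3, five atoms in all, and the formal charges are gone. Two bonds form, C3-C9 and O8-C5. C3-N6 drops to a single bond. C9-C5 drops to a single bond. N6-O8 is drawn as a single bond on both sides. The acetyl group on C3, the methyl group on N6, and the methyl and cyanomethyl groups on C9 come through untouched. C3 and C9 are both stereocentres in the product as drawn.

Two conventions, to keep the numbers straight. Unless something else is named, an energy here is an electronic energy at B3LYP-D3(BJ)/def2-SVP in the gas phase and a barrier is counted from the complex of the two partners. Bond orders are Wiberg bond orders in the IAO basis. The path runs in one stage.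

Watch the pair C3 and C9 and the pair O8 and C5: at 26% of the stretch of the path in which the bonds change, the electronic energy at B3LYP-D3(BJ)/def2-SVP in the gas phase is 14.3 kcal/mol above the complex of the two partners, with C3-C9 at 2.55 Å (bond order 0.12), O8-C5 at 2.27 Å (0.16).

A note on shape: at the transition state the reacting atoms form a ring of five atoms, endo with methyl as the reference group, and s-trans at the carbonyl group on C3.

Where does the transition state lie? The transition state comes at 52% of the stretch of the path in which the bonds change. How far have the bond changes come there? Judged by how far the bond changes have come at the transition state, 42% on average (under 40% early, over 60% late), the transition state is central; the per cent of the stretch says where it lies on the way, which is another measure. How high does the transition state stand? The calculation gives a barrier of 20.2 kcal/mol above the complex of the two partners, in electronic energy at B3LYP-D3(BJ)/def2-SVP in the gas phase. Right beside it comes a barrier of 23.1 kcal/mol above the complex of the two partners, in electronic energy at ωB97M-V/def2-TZVP//B3LYP-D3(BJ)/def2-SVP in the gas phase.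

Look again at C3-C9 and O8-C5: at 96% of the stretch of the path in which the bonds change, the electronic energy at B3LYP-D3(BJ)/def2-SVP in the gas phase is 5.7 kcal/mol below the complex of the two partners, with C3-C9 at 1.72 Å (bond order 0.86), O8-C5 at 1.50 Å (0.91). The path goes on beyond the point at 96% of that stretch: the energy there is still 11.4 kcal/mol above the minimum at the product end of the path. The step has a -17.1 kcal/mol reaction energy between the minima at the two ends of the path, in electronic energy at B3LYP-D3(BJ)/def2-SVP in the gas phase.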